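Exam question: follow the step `COC(=O)[CH:8]=[N+:2]=[N-:5].CC(=O)N(C)C[C:9]#[CH:6]>>COC(=O)[C@H:8]1[N:2]=[N:5][C:9](CN(C)C(C)=O)=[CH:6]1` from the reactant end of its path toward the product end, and state where its transition state lies and how high its barrier is.

Answer: in `COC(=O)[CH:8]=[N+:2]=[N-:5]` the methyl ester group sits directly on C8, which also bears one hydrogen and is drawn with a double bond to N2. N2 carries the formal positive charge and is joined to N5, the terminal nitrogen, which carries the formal negative charge. In `[CH:6]#[C:9]CN(C)C(C)=O` the triple bond runs between C9 and C6. C6 is the terminal carbon and bears one hydrogen. C9 bears a methylene group, and this methylene group leads to an amide nitrogen that also carries a methyl group and an acetyl group. The ester and amide groups stay as drawn on both sides of the arrow.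

As drawn, from left to right, this step is a 1,3-dipolar cycloaddition of a diazo compound to an alkyne.

Read off the drawing, two bonds form: C8-C6 and N5-C9. They join the two molecules at both ends, so a ring closes in `COC(=O)[C@@H:8]1[CH:6]=[C:9](CN(C)C(C)=O)[N:5]=[N:2]1`. That ring has five atoms, running C8, N2, N5, C9, C6 around it. C8-N2 drops to a single bond. C6-C9, a triple bond in the reactant, is drawn as a double bond in the ring. C8 now carries the ester group, its hydrogen, N2 and C6, while C9 keeps its methylene group and C6 keeps its hydrogen.

What the drawing leaves open is the energy and the place of the transition state, and for these the calculation is needed. What follows is electronic energy at B3LYP-D3(BJ)/def2-SVP in the gas phase, with each barrier counted from the complex of the two partners, wherever nothing else is named. Bond orders are Wiberg bond orders in the IAO basis.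

Where does the transition state lie along the path? 33% of the stretch of the path in which the bonds change lies before the transition state. How far have the two forming bonds changed at that point? At the transition state the two forming bonds stand, on average, at 29% of their change in bond order; under 40% counts as early and over 60% as late, so it is early; the per cent of the stretch measures something else, the place on the way. The path has a single stage. How high is the barrier? In the calculation, the step has a barrier that comes to 22.5 kcal/mol above the complex of the two partners, in electronic energy at B3LYP-D3(BJ)/def2-SVP in the gas phase. Beside it stands a barrier that comes to 25.1 kcal/mol above the complex of the two partners, in electronic energy at ωB97M-V/def2-TZVP//B3LYP-D3(BJ)/def2-SVP in the gas phase.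

Now to the atoms C8 and C6, and with them N5 and C9. 49% into the stretch of the path in which the bonds change, the electronic energy at B3LYP-D3(BJ)/def2-SVP in the gas phase stands at 18.1 kcal/mol above the complex of the two partners; C8-C6 is 2.02 Å long (bond order 0.56), N5-C9 is 2.10 Å long (0.49). C8-C6 and N5-C9 are again the bonds to look at. 99% into that stretch the energy stands at -31.7 kcal/mol; C8-C6 is 1.53 Å long (bond order 0.99), N5-C9 is 1.54 Å long (1.00). The point at 99% of that stretch is not the path's end: its energy stands 6.4 kcal/mol above the minimum at the product end of the path. The calculation gives a reaction energy that comes to -38.1 kcal/mol between the minima at the two ends of the path, in electronic energy at B3LYP-D3(BJ)/def2-SVP in the gas phase.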